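`FC(F)(F)[C@@H:7]1[CH:4]=[CH:1][O:2]1`

Which bonds among O2, C1, C4 and C7 have to be made and broken in `FC(F)(F)[C@@H:7]1[CH:4]=[CH:1][O:2]1>>FC(F)(F)/[CH:7]=[CH:4]\[CH:1]=[O:2]`?

As drawn, from left to right, this step is a four-electron ring opening of a 2H-oxete.

What is the starting molecule? It is a neutral four-membered ring of one oxygen and three carbons, in the ring order O2, C1, C4, C7. O2 is bonded to C1 and to C7. C1 and C4 share the one double bond of the ring, and each of them bears one hydrogen.

What sits at the reacting atoms? C7 is the saturated ring carbon. It bears one hydrogen and the trifluoromethyl group, and it is the one stereocentre of the reactant, drawn with a defined configuration. O2 bears no substituent. The carbon of the trifluoromethyl group stays bonded to C7 on both sides of the arrow, and no atom on either side carries a formal charge.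

Which bond is lost? O2-C7 breaks, and that single break opens the ring. No bond forms between atoms that were apart in the reactant: the other three changes all lie in bonds already present.

What becomes of those three bonds? C1-C4 drops to a single bond. O2-C1 rises to a double bond, and C1 is now the aldehyde carbon, still with its hydrogen, at the end of the open chain `[O:2]=[CH:1]/[CH:4]=[CH:7]\C(F)(F)F`. C4-C7 rises to a double bond, drawn with the trifluoromethyl group and C1 on the same side, and the stereocentre at C7 is gone.

B3LYP-D3(BJ)/def2-SVP, gas phase, for energies, geometries and harmonic frequencies alike; in this class one molecule passes through the saddle point, and both barriers count from the reactant at its lowest located minimum. The energy that vibrations keep at absolute zero, the zero-point energy, differs between starting point and saddle point: that difference is added. A correction of -1.7 kcal/mol leads from 29.9 kcal/mol in electronic energy to 28.2 kcal/mol with zero-point energy. In the 212 reactions counted for this class the median correction is -1.8 kcal/mol, four in five from -2.0 kcal/mol to -1.3 kcal/mol. Taking 1.8 kcal/mol off the electronic barrier of each of these reactions gave the one with zero-point energy to within 0.5 kcal/mol in at least four cases in five: the margin to keep. For this reaction the median correction gives 28.1 kcal/mol, the computed barrier 28.2 kcal/mol: a gap of 0.1 kcal/mol, inside the margin.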